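As someone who makes small rings, I start with the bonds to be made and broken, and the drawing gives them: `CCC(C)=[C:2]=[O:3].CC(C)[CH:7]=[C:9]=O>>CC/C(C)=[C:2]1\[O:3][C:9](=O)[C@@H:7]1C(C)C`. C7-C2 forms and C9-O3 forms. C7-C9 drops to a single bond, and C2-O3 drops to a single bond. Reading the labels, C2 and C9 are the central carbons of the two ketenes, O3 is the oxygen on C2, and C7 is the carbon carrying the isopropyl group and one hydrogen. C9 keeps its own oxygen as a carbonyl group. C2 keeps its double bond to the carbon bearing the ethyl and methyl groups, and that double bond now stands outside the ring. The product ring holds four atoms: C2, O3, C9 and C7.

The step drawn here, read from left to right, is a [2+2] cycloaddition of two ketenes to a 4-alkylidene beta-lactone (the diketene type).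

The saddle point and the minima on both sides were optimised at B3LYP-D3(BJ)/def2-SVP, and every other level here is a single point on those geometries. How high is the saddle point? How far does that number differ from one level to the next, with the structures held as they are? And what does the product side come to at each level?

Unless something else is named, an energy here is an electronic energy at B3LYP-D3(BJ)/def2-SVP in the gas phase, and a barrier is counted from the separated molecules. On that footing the step faces a barrier of 20.4 kcal/mol in electronic energy above the separated molecules at B3LYP-D3(BJ)/def2-SVP in the gas phase. The next level on the same structures changes the basis set, and it gives a barrier of 22.6 kcal/mol in electronic energy above the separated molecules at B3LYP-D3(BJ)/def2-TZVP//B3LYP-D3(BJ)/def2-SVP in the gas phase. The level after that changes the functional on the original basis set, and here the calculation finds a barrier of 18.1 kcal/mol in electronic energy above the separated molecules at PBE0-D3(BJ)/def2-SVP//B3LYP-D3(BJ)/def2-SVP in the gas phase.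

Now the product side, with the ring set against the two ketenes. The level of the geometry gives a reaction energy in electronic energy between the separate, relaxed molecules of the two sides at B3LYP-D3(BJ)/def2-SVP in the gas phase that comes to -35.0 kcal/mol. With the basis set changed, the same comparison yields a reaction energy in electronic energy between the separate, relaxed molecules of the two sides at B3LYP-D3(BJ)/def2-TZVP//B3LYP-D3(BJ)/def2-SVP in the gas phase that comes to -27.9 kcal/mol. The remaining level brings a reaction energy in electronic energy between the separate, relaxed molecules of the two sides at PBE0-D3(BJ)/def2-SVP//B3LYP-D3(BJ)/def2-SVP in the gas phase that comes to -42.8 kcal/mol.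

Back to the saddle point, to put a size on each difference, with the levels in the same order. Set against B3LYP-D3(BJ)/def2-SVP, B3LYP-D3(BJ)/def2-TZVP//B3LYP-D3(BJ)/def2-SVP raises the barrier, counted from the separated molecules, by 2.2 kcal/mol, both in electronic energy in the gas phase. For the remaining level, set against B3LYP-D3(BJ)/def2-SVP, PBE0-D3(BJ)/def2-SVP//B3LYP-D3(BJ)/def2-SVP lowers the barrier, counted from the separated molecules, by 2.3 kcal/mol, both in electronic energy in the gas phase. Outside that comparison, for steps of this kind the more reliable ωB97M-V/def2-TZVP puts the reaction energy about 7 kcal/mol lower than B3LYP-D3(BJ)/def2-TZVP does, which would make it about -35 kcal/mol for this step. ωB97M-V/def2-TZVP also gives this step a barrier of 22.1 kcal/mol, though there it is not clearly the better level.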